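`[H]/[N:8]=[CH:1]/C(O)C[CH:3]([OH:5])[CH2:9]O>>OC(C[CH:3]=[O:5])[CH:1]([NH2:8])[CH2:9]O`

At which place on the path is the carbon of the terminal hydroxymethyl group at its most negative: at the reactant end, at the transition state or at the product end?

As drawn, the reactant `[H]/[N:8]=[CH:1]/C(O)C[CH:3]([OH:5])[CH2:9]O` is an open chain with an imine group at one terminus, a hydroxyl-bearing carbon beside it, a methylene link, a secondary alcohol carbon and a terminal hydroxymethyl group. The product `OC(C[CH:3]=[O:5])[CH:1]([NH2:8])[CH2:9]O` carries an aldehyde group at one terminus and a primary amine on the carbon that now holds the hydroxymethyl group. Two bonds form, C9-C1 and N8-H5, and two bonds break, C3-C9 and O5-H5. The reacting atoms form a ring of six atoms at the transition state.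

The Wiberg bond orders (IAO basis, at B3LYP-D3(BJ)/def2-SVP) of the bonds that change, each at the reactant end of the path, at the transition state and at the product end: C9-C1 0.00, 0.30, 0.96; N8-H5 0.10, 0.65, 0.90; C3-C9 0.97, 0.46, 0.00; O5-H5 0.78, 0.24, 0.03; C3-O5 0.99, 1.43, 1.88; C1-N8 1.97, 1.49, 1.03.

O5-H5 is the hydroxyl bond of the secondary alcohol, and its hydrogen ends on the imine nitrogen. C9-C1 joins the hydroxymethyl carbon to the imine carbon. For these bonds the calculation finds that of the bonds that form or break, O5-H5, which breaks, has come furthest at the transition state, 71% of its change in bond order, and C9-C1, which forms, least, 31%.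

A synchronicity of 1 would mean that the bonds that form or break (C9-C1, N8-H5, C3-C9 and O5-H5) have all gone through the same share of their change in bond order at the transition state; it is 0.83, and the bonds that only change their order are not counted in it.

In e, and in the order given above, the named atoms bear these IAO charges, at B3LYP-D3(BJ)/def2-SVP: C9 -0.04, -0.17, -0.06; C3 0.09, 0.17, 0.28; O5 -0.57, -0.52, -0.40; H5 0.32, 0.28, 0.24; N8 -0.39, -0.41, -0.56; C1 0.07, 0.06, -0.02.

C9 is the carbon of the hydroxymethyl group, bonded to its own hydroxyl oxygen throughout, to the alcohol carbon C3 in the reactant and to the former imine carbon C1 in the product. On this atom, C9 is more negative at the transition state than at either end of the path: by 0.13 e than at the reactant end, by 0.11 e than at the product end.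

The same hydroxymethyl carbon appears among the bonds that form or break: C9 is an end of C9-C1, the bond that has come least far.

For the passage of the hydroxymethyl group and the hydroxyl hydrogen through the ring of six atoms, the computed path has a 68.5 kcal/mol barrier in electronic energy above the minimum at the reactant end of the path at ωB97M-V/def2-TZVP//B3LYP-D3(BJ)/def2-SVP in the gas phase.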